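`[O:5]=[CH2:1].C=C(C)[CH:4]([NH2:3])[CH2:2]C`

Look at a ring of six atoms at the transition state of this step. Go round it with me: C1, O5, H3, N3, C4, C2, and back to C1. Here is the reaction that it belongs to: `[O:5]=[CH2:1].C=C(C)[CH:4]([NH2:3])[CH2:2]C>>[H]/[N:3]=[CH:4]/C(=C)C.C[CH2:2][CH2:1][OH:5]`.

What do you see on the left? The partner `[CH2:1]=[O:5]` brings C1 and O5, joined by a double bond, and C1 carries two hydrogens. The partner `C=C(C)[CH:4]([NH2:3])[CH2:2]C` brings the other four ring atoms. C4 holds N3, and it also holds C2, the methylene carbon of an ethyl group. N3 carries two hydrogens, and H3 is one of them. The carbon-carbon double bond with its methyl group stands on C4, outside the ring.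

And on the right? The ring has come apart into two molecules. One is `[H]/[N:3]=[CH:4]/C(=C)C`, which holds C4 and N3. The other is `C[CH2:2][CH2:1][OH:5]`, which holds C1, C2, O5 and H3.

Which bonds must change, then? Two bonds form: C1-C2 and O5-H3. Two bonds break: C2-C4 and H3-N3. C4-N3 rises to a double bond, and C1-O5 drops to a single bond. So the ethyl group passes from C4 to C1, and H3 passes from N3 to O5.

That leaves three open questions for you. Where on the path does the transition state lie? How high is the climb? And do these bonds change together or one after the other?

Two conventions come along for the whole walk. To begin with, energies are given in electronic energy at B3LYP-D3(BJ)/def2-SVP in the gas phase, unless something else is named, and a barrier is counted from the complex of the two partners. In addition, the bond orders are of Wiberg's kind, in the IAO basis.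

Now turn to the molecule itself. Start with the distances across the ring, which tell you where the atoms stand: at 1% of the stretch of the path in which the bonds change the electronic energy at B3LYP-D3(BJ)/def2-SVP in the gas phase is 22.6 kcal/mol above the complex of the two partners, with C1-C2 at 2.72 Å (bond order 0.02), O5-H3 at 1.86 Å (0.04), C2-C4 at 1.70 Å (0.91), H3-N3 at 1.01 Å (0.88).

Where is the top of the climb? The transition state lies at 61% of the stretch of the path in which the bonds change, and judged by how far the bond changes have come, the transition state is early. What is there to see in the ring at that place? At 61% of the stretch of the path in which the bonds change the electronic energy at B3LYP-D3(BJ)/def2-SVP in the gas phase is 55.7 kcal/mol above the complex of the two partners, with C1-C2 at 2.22 Å (bond order 0.41), O5-H3 at 1.57 Å (0.15), C2-C4 at 2.52 Å (0.29), H3-N3 at 1.06 Å (0.74).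

How high is that climb, then? The step faces a barrier in electronic energy above the complex of the two partners at B3LYP-D3(BJ)/def2-SVP in the gas phase that comes to 55.7 kcal/mol. Beside it stands a barrier in electronic energy above the complex of the two partners at ωB97M-V/def2-TZVP//B3LYP-D3(BJ)/def2-SVP in the gas phase that comes to 67.0 kcal/mol.

And what of the sequence of the ring bonds? The path has a single stage. Along the path C2-C4 changes before C1-C2. Along the path C2-C4 changes before O5-H3, and along the path C2-C4 changes before H3-N3.

Now go on along the path and read the same distances in the ring once more: at 98% of the stretch of the path in which the bonds change the electronic energy at B3LYP-D3(BJ)/def2-SVP in the gas phase is 12.7 kcal/mol above the complex of the two partners, with C1-C2 at 1.68 Å (bond order 0.95), O5-H3 at 0.99 Å (0.71), C2-C4 at 2.78 Å (0.01), H3-N3 at 1.59 Å (0.17). The point at 98% of that stretch is not the path's end: its energy stands 24.6 kcal/mol above the minimum at the product end of the path. The step has a reaction energy in electronic energy between the minima at the two ends of the path at B3LYP-D3(BJ)/def2-SVP in the gas phase that comes to -11.9 kcal/mol.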